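Which bonds have to be made and broken in `C[Si](C)(C)C[C:2](=O)[O:9]/[CH:4]=[CH:5]\[CH:3]=[N:1]\C>>C[Si](C)(C)C[C:2](=O)[N:1](C)/[CH:3]=[CH:5]\[CH:4]=[O:9]`? N1-C2 has to form and O9-C2 has to break.

As drawn, from left to right, this step is a 1,5-shift of an acyl group from oxygen to nitrogen.

What is the reactant? It is a neutral, open-chain molecule with no formal charge on any atom, and a chain of five atoms runs from O9 through C4, C5 and C3 to N1. O9 is an ester oxygen, bonded to the acyl carbon C2 on one side and to C4 on the other. C4 and C5 are joined by a double bond, C5 and C3 by a single bond, and C3 and N1 by a double bond. C3, C4 and C5 each bear one hydrogen. N1 is an imine nitrogen and carries a methyl group.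

What sits on the acyl group? C2 has three neighbours in the reactant: its carbonyl oxygen, a methylene carbon and O9. The methylene carbon bears a trimethylsilyl group, so the silicon stands two bonds from C2. C2 keeps its carbonyl oxygen and its methylene carbon in the product.

What happens along the chain between O9 and N1? C3-C5 rises to a double bond, and C4-O9 rises to a double bond. N1-C3 drops to a single bond, and C5-C4 drops to a single bond.

What is new in the product? N1 is now an amide nitrogen, bearing the methyl group, C2 and C3. C4 and O9 now form an aldehyde group at the end of the chain.

Both barriers are electronic energies in the gas phase, counted from the reactant at its lowest located minimum, on geometries from B3LYP-D3(BJ)/def2-SVP. Between B3LYP/def2-SVP and B3LYP-D3(BJ)/def2-SVP this step's barrier moves by -3.2 kcal/mol: from 16.9 kcal/mol to 13.7 kcal/mol. The class's own record, 96 steps computed alike: a median move of -2.5 kcal/mol, eight of ten from -4.8 kcal/mol to -0.6 kcal/mol: this step lies inside that span. A next step of this class computed alike: its barrier at B3LYP/def2-SVP plus the class's median, give or take 2.3 kcal/mol, is what to expect at B3LYP-D3(BJ)/def2-SVP: it held in eight of ten or more of these steps. On this step itself 16.9 kcal/mol with the median added gives 14.4 kcal/mol, 0.7 kcal/mol from the 13.7 kcal/mol at B3LYP-D3(BJ)/def2-SVP: within that allowance; without the median added the miss is 3.2 kcal/mol; this step is one of the 96 steps counted.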